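`N#Cc1cccc([C:5]2=[C:3](C(F)(F)F)[CH2:1][O:8][C:4](=O)[CH2:6]2)c1`

Notes on one ring opening. The reactant is a ring of six atoms holding an ester group. C5 carries a phenyl ring with a cyano group, C3 carries the trifluoromethyl group, and the ring's double bond joins the two. C1 is a methylene bound to O8, C6 is a methylene bound to C4, and O8 and C4 belong to the ester group.

The step as drawn: `N#Cc1cccc([C:5]2=[C:3](C(F)(F)F)[CH2:1][O:8][C:4](=O)[CH2:6]2)c1>>N#Cc1cccc([C:5]([C:3](C(F)(F)F)=[CH2:1])=[CH2:6])c1.O=[C:4]=[O:8]`.

As drawn, from left to right, this step is a retro-hetero-Diels-Alder loss of carbon dioxide from a 3,6-dihydro-2-pyranone to a diene.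

Reading the drawing, C1-O8 and C6-C4 break. C6-C5, C3-C1 and O8-C4 each rise to a double bond, and C5-C3 drops to a single bond.

From the structures one would expect both substituents to ease the step somewhat. The forecaster reasoned that two strong sigma bonds would still have to be substantially broken before the new pi bonds and the carbon dioxide formed. For the energy of the whole step, the forecaster reasoned that two sigma bonds would be traded for a carbon-carbon pi bond and the second carbonyl pi bond of carbon dioxide. The forecaster expected the twisted product diene and the lost ester conjugation to work against that. The forecaster concluded that the step should be downhill.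

Now to the saddle point. What follows is electronic energy at ωB97M-V/def2-TZVP on geometries from B3LYP-D3(BJ)/def2-SVP in the gas phase wherever nothing else is named, with each barrier counted from the reactant at its lowest located minimum.

The calculation finds a 44.2 kcal/mol barrier in electronic energy above the reactant at its lowest located minimum at ωB97M-V/def2-TZVP//B3LYP-D3(BJ)/def2-SVP in the gas phase.

On the height of the climb, the blind forecast of 41.0 kcal/mol for the barrier in electronic energy above the reactant at its lowest located minimum at ωB97M-V/def2-TZVP//B3LYP-D3(BJ)/def2-SVP in the gas phase was 3.2 kcal/mol too low.

Next, the kinds of energy, one at a time. With zero-point energy included, the climb comes out as a 41.8 kcal/mol barrier in electronic energy with zero-point energy above the reactant at its lowest located minimum at ωB97M-V/def2-TZVP//B3LYP-D3(BJ)/def2-SVP in the gas phase. Moving to enthalpy gives a 41.9 kcal/mol barrier in enthalpy above the reactant at its lowest located minimum at ωB97M-V/def2-TZVP//B3LYP-D3(BJ)/def2-SVP in the gas phase. Harmonic free energy at the gas-phase standard state of one atmosphere gives a 42.1 kcal/mol barrier in free energy (harmonic, 1 atm) above the reactant at its lowest located minimum at ωB97M-V/def2-TZVP//B3LYP-D3(BJ)/def2-SVP in the gas phase. Changing the standard state gives a 42.1 kcal/mol barrier in free energy (harmonic, 1 M) above the reactant at its lowest located minimum at ωB97M-V/def2-TZVP//B3LYP-D3(BJ)/def2-SVP in the gas phase.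

The treatment after Grimme gives each vibration an entropy between that of a harmonic oscillator and that of a free rotor, closer to the rotor the softer the vibration, while zero-point energy and enthalpy stay harmonic. With that treatment the calculation has a 42.1 kcal/mol barrier in free energy (low modes after Grimme, 1 atm) above the reactant at its lowest located minimum at ωB97M-V/def2-TZVP//B3LYP-D3(BJ)/def2-SVP in the gas phase. Its counterpart at the other standard state is a 42.1 kcal/mol barrier in free energy (low modes after Grimme, 1 M) above the reactant at its lowest located minimum at ωB97M-V/def2-TZVP//B3LYP-D3(BJ)/def2-SVP in the gas phase. Going from electronic energy to free energy (low modes after Grimme, 1 atm) at B3LYP-D3(BJ)/def2-SVP in the gas phase lowers the barrier, counted from the reactant at its lowest located minimum, by 2.1 kcal/mol.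

Then the starting point of the count. The minimum at the reactant end of the path is a starting point of its own. Counted from it, the climb is a 43.6 kcal/mol barrier in electronic energy above the minimum at the reactant end of the path at ωB97M-V/def2-TZVP//B3LYP-D3(BJ)/def2-SVP in the gas phase.

Last, where the step leads. The path has a reaction energy in electronic energy between the minima at the two ends of the path at B3LYP-D3(BJ)/def2-SVP in the gas phase that comes to -3.4 kcal/mol. It also has a reaction energy in electronic energy between the minima at the two ends of the path at ωB97M-V/def2-TZVP//B3LYP-D3(BJ)/def2-SVP in the gas phase that comes to -3.3 kcal/mol. Then comes a reaction energy in electronic energy between the separate, relaxed molecules of the two sides at ωB97M-V/def2-TZVP//B3LYP-D3(BJ)/def2-SVP in the gas phase that comes to 0.6 kcal/mol. The blind forecast of -12.0 kcal/mol for the reaction energy in electronic energy between the separate, relaxed molecules of the two sides at ωB97M-V/def2-TZVP//B3LYP-D3(BJ)/def2-SVP in the gas phase was 12.6 kcal/mol too low.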